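At the reactant end of the path no bond has started to change, and the two molecules stand as the left side of this scheme draws them: `CC(=O)[N-:8]/[N+:7](C)=[N:6]/C.FC(F)(F)[C:3]#[CH:9]>>CC(=O)[N:8]1[N:7](C)[N:6](C)[CH:9]=[C:3]1C(F)(F)F`. The step drawn here, read from left to right, is a 1,3-dipolar cycloaddition of an azimine to an alkyne.

The azimine `CC(=O)[N-:8]/[N+:7](C)=[N:6]/C` is an open chain of three nitrogen atoms: N8, N7 and N6. N8 carries the formal negative charge and an acetyl group, attached through its carbonyl carbon. N7, in the middle of the chain, carries the formal positive charge and a methyl group. N6, at the other end, carries a methyl group of its own and is joined to N7 by the drawn double bond. The alkyne `FC(F)(F)[C:3]#[CH:9]` has its triple bond between C3 and C9. C3 carries the trifluoromethyl group, and C9 is the terminal carbon, with one hydrogen atom. Each partner thus has two different ends as drawn: acetyl and methyl on the nitrogen chain, trifluoromethyl and hydrogen on the alkyne.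

The product `CC(=O)[N:8]1[N:7](C)[N:6](C)[CH:9]=[C:3]1C(F)(F)F` pairs these ends in one particular way. N6-C9 forms, joining the methyl-bearing end of the chain to the carbon with the hydrogen atom. N8-C3 forms, joining the acetyl-bearing end to the carbon with the trifluoromethyl group. These are the two new bonds, and no atom loses a neighbour. N6-N7 drops to a single bond, and the link between C3 and C9, a triple bond in the alkyne, is a double bond in the product. The formal charges of the azimine are absent from the drawn product. Its ring has five members: the three nitrogen atoms in a row, then C9 and C3. The acetyl group on N8 and the trifluoromethyl group on C3 stand on neighbouring ring atoms, as do the methyl groups on N7 and N6.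

Between the two ends lies the saddle point, where N6, N7, N8, C3 and C9 form a ring of five atoms. How far along the path does it lie, and where does this step stand among its like?

At B3LYP-D3(BJ)/def2-SVP in the gas phase: electronic energies, counted from the complex of the two partners; a bond's progress is the share made of its change in Wiberg bond order between the path's two ends. The barrier comes to 13.1 kcal/mol, the reaction energy to -57.5 kcal/mol. The saddle point in numbers: N6-C9 2.07 Å (bond order 0.36) and N8-C3 2.30 Å (bond order 0.25). The 158 steps of its class, computed alike, have a median of 30% for how far the two forming bonds have come at the saddle point, and eight of ten lie between 28% and 32%; here it is 28% on the mean: this step lies at the lower edge of that span, within a point of its end. Halved at the median of their reaction energies, -51.5 kcal/mol, these steps show a median of 29% at the saddle points of the more downhill half and of 30% in the other half: within a point of each other: in this class the two halves do not part; this step is of the more downhill half. Its class beside two others computed alike, in the order of their median reaction energies; each gives that median and the median of how far the bonds have come at the saddle points: this step's own class, 158 steps: -51.5 kcal/mol, 30%; 66 steps of the kind a transfer of two hydrogens from formic acid to a carbonyl group, drawn as one step: -17.7 kcal/mol, 42%; 382 steps of the kind an azide-tetrazole ring closure: +0.9 kcal/mol, 36%. In this step's class the bonds have come within 2 points of the class's median in eight of ten or more of the steps: so much to allow for on a next step of the class. At the more reliable ωB97M-V/def2-TZVP the median reaction energy for the azide-tetrazole ring closure would be about -5 kcal/mol in place of +0.9 kcal/mol, so over half of the steps counted for it are downhill, not uphill.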